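`N/[CH:6]=[C:9](/O)C[C:1](=O)[OH:5]`

An amino group and a hydrogen sit on C6, a hydroxyl group and a methylene group sit on C9, and C6 and C9 share the double bond of an open-chain enol; the methylene group joins C9 to C1, the carbon of a carboxylic acid group whose hydroxyl oxygen is O5, in the step `N/[CH:6]=[C:9](/O)C[C:1](=O)[OH:5]>>N[C@@H:6]([OH:5])[C@:9]1(O)C[C:1]1=O`. This step is classed by the bonds that change in it: a carbon-carbon bond forms, a carbon-oxygen bond forms, a carbon-oxygen bond breaks and a carbon-carbon double bond becomes a single bond; the other members are steps that start from one molecule, taken from a public data set and computed anew, that share this pattern. In the steps of one class the same bonds change and the same ones share an atom; the members have at most 10 non-hydrogen atoms. The reactant is one open chain, and the product is one molecule with a ring. Two bonds form and one breaks. C1-O5 breaks, and C6-O5 forms, between the acid's hydroxyl oxygen and the enol carbon that bears the amino group. C1-C9 forms, between the acid carbon and the enol carbon that bears the hydroxyl group. C9-C6 drops to a single bond. At the saddle point, the reacting atoms C1, O5, C6 and C9 form a ring of four atoms. New in the product is a three-membered carbon ring of C1, C9 and the methylene carbon: C1 is now a ketone carbon in that ring, C9 is a ring carbon that bears a hydroxyl group and C6, and C6 bears an amino group, the hydroxyl group of O5 and a hydrogen. Geometries from B3LYP-D3(BJ)/def2-SVP; on them electronic energies in the gas phase, barriers from the minimum at the reactant end of the path. At B3LYP/def2-SVP this step's barrier is 83.8 kcal/mol, at B3LYP-D3(BJ)/def2-SVP 83.0 kcal/mol: a move by -0.8 kcal/mol. The 125 steps of its class computed alike show -0.6 kcal/mol in the median for that change, eight of ten between -1.5 kcal/mol and +0.1 kcal/mol: this step lies inside that span. The class's median move, -0.6 kcal/mol, is smaller than the allowance: on a next step of this class computed alike it is the allowance that counts: 0.9 kcal/mol around the barrier at B3LYP/def2-SVP with the median added, as in eight of ten or more of these steps. Taken as it is, this step's barrier at B3LYP/def2-SVP misses the one at B3LYP-D3(BJ)/def2-SVP by 0.8 kcal/mol; adding the median gives 83.2 kcal/mol and leaves 0.2 kcal/mol: within the allowance. This step is one of the 125 steps counted.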